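Question: in this step, which bonds change between which labelled atoms, and what does the calculation give for the barrier of the step?

In `C/[C:7](=[CH:2]/[C:5](CC#N)=[O:8])[O:4][Si:6](C)(C)C>>C[C:7](/[CH:2]=[C:5](/CC#N)[O:8][Si:6](C)(C)C)=[O:4]`, the reactant carries a methyl group and O4 on C7, and O4 bears Si6, the silicon atom of a trimethylsilyl group. C7 is double-bonded to C2, which bears one hydrogen. Next along the chain comes C5, with a cyanomethyl group and the carbonyl oxygen O8 on it. As drawn, from left to right, this step is a 1,5-shift of a silyl group between the two oxygens of a silyl enol ether of a 1,3-dicarbonyl compound.

Reactant and product are neutral isomers, with one silicon atom on each side. The chain from one oxygen to the other has five atoms: O4, C7, C2, C5 and O8, in that order. In the reactant O4 has two single bonds, one to C7 and one to Si6, while O8 has one double bond, to C5. Silicon has four bonds on either side: three to its methyl groups and one to an oxygen.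

Six bonds change in this one step. One bond forms and one breaks, both at Si6: O8-Si6 forms and O4-Si6 breaks. Each of the four bonds of the chain changes its order. C7-O4 rises to a double bond, which makes O4 a carbonyl oxygen on C7 in the product. C2-C7 drops to a single bond. C5-C2 rises to a double bond. O8-C5 drops to a single bond, which leaves O8 as the oxygen that joins C5 to Si6. The methyl group on C7, the hydrogen on C2, the cyanomethyl group on C5 and the three methyl groups on Si6 stand in the same places on both sides.

Both barriers count from the reactant at its lowest located minimum, at B3LYP-D3(BJ)/def2-SVP, with geometries and harmonic frequencies of that level, as an ideal gas at 298.15 K and 1 atm; in this class one molecule passes through the saddle point. A Gibbs free energy of activation adds to the electronic barrier the changes in zero-point energy, thermal enthalpy and, times minus the temperature, entropy. 12.1 kcal/mol in electronic energy, 11.4 kcal/mol in free energy: a correction of -0.7 kcal/mol. Over 106 counted reactions of the class: a median of +1.2 kcal/mol, +0.4 kcal/mol to +2.2 kcal/mol for four in five; here it lies under that range. Adding 1.2 kcal/mol to the electronic barrier of each of these reactions gave the one in free energy to within 1.0 kcal/mol in at least four cases in five: the margin to keep. Here: 13.3 kcal/mol by the sum, 11.4 kcal/mol by the calculation: 1.9 kcal/mol apart, outside the margin.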